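Facing the reaction `CC(C)(C)O[C@@:8](Oc1ccccc1)([N@H+:10](CC(=O)NCc1ccccc1)[C@@H]1C=C[C@H](c2ccccc2)[C@H](O)[C@H]1CO)[O-:5].[c:2]1([nH:6]cccc1)=[O:7]>>[C@@H]1(CO)[C@H]([C@@H](c2ccccc2)C=C[C@H]1[N:10](CC(=O)NCc1ccccc1)[C@:8]([OH:5])(Oc1ccccc1)OC(C)(C)C)O.c1ccc[n:6][c:2]1[OH:7]`, the forecaster reasoned that the separated charges on N10 and O5 would have nothing to stabilise them in the gas phase. The step is a proton relay through 2-pyridone which converts a zwitterionic tetrahedral adduct into the neutral one. As drawn, the reactant side holds a positive nitrogen N10 carrying H10 and a negative oxygen O5, both on C8, beside a pyridone whose ring nitrogen N6 carries H6 and whose carbonyl oxygen is O7. Two bonds form, O5-H6 and H10-O7, and two break, N10-H10 and N6-H6. What has to be known, then? How high the barrier is, and where each proton stands at the transition state.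

Which proton should be the further along? The forecaster argued, mistakenly, that O5 would remain far more basic than the ring nitrogen N6 could be as an anion; O5, in a zwitterion with no net charge, is in fact the weaker base. It reasoned that H6 should therefore lie close to O5 in the reactant and that its transfer should run ahead of the other proton. H10 was thought to be acidic. The forecaster judged O7 to be a modest base until the ring had lost H6, and it reasoned that O7 would then pull H10 away readily. One concerted but asynchronous transition state was expected. H6 should lie nearly on O5, only a little beyond a normal hydroxyl length, while H10 should lie in flight between N10 and O7, somewhat past a short contact distance. How high a barrier would that imply? The forecaster reasoned that the driving force and the preorganised ring of the two partners would keep the electronic barrier down. It thought that the substituents around C8 and N10 might add a little. It reasoned that zero-point loss in the two stretching modes would shrink the free-energy barrier further.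

Each of these claims needs a number. The neural network potential OrbMol v2 produced geometries and energies. For what comes next, gas-phase free energy (Grimme's treatment of low modes, 298 K, 1 atm) is meant, measured from the minimum on the reactant side; in that minimum the molecules lie together as one complex. How high is the step? The calculation shows a barrier of 4.9 kcal/mol. The blind forecast of 2.5 kcal/mol for the barrier lies 2.4 kcal/mol under the calculated value. The start is one located arrangement of the partners, in one conformer, which need not be the lowest.

The bonds come next. GFN2-xTB provided the bond orders, of Wiberg's kind. What is the reference for the two bonds that break? In the reactant the computation gives N10-H10 measuring 1.05 Å at the reactant end of the path and N6-H6 measuring 1.03 Å in the path's first minimum. How far do those bonds stretch at the transition state? N10-H10 in the transition state, 1.59 Å, is longer than N6-H6, 1.19 Å. How much of each bond is present there? The two bonds that break show N10-H10 with a bond order of 0.17 at the saddle and N6-H6 with a bond order of 0.53. The two bonds that form show O5-H6 with a bond order of 0.34 and H10-O7 with a bond order of 0.69. Two further bonds carry numbers as well, C8-O5 with a bond order of 1.14 and O7-C2 with a bond order of 1.24.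

What is the yardstick for the two bonds that form? The product has O5-H6 measuring 0.99 Å in the path's last minimum and H10-O7 measuring 0.99 Å at the product end of the path. Where does H6 stand at the saddle point? The optimised structure there has an O5-H6 separation of 1.31 Å at the saddle. The forecast of 1.07 Å for O5-H6 is 0.24 Å shorter than the calculated value. And the former H10 on O7? The same structure has H10-O7 of length 1.05 Å in the transition state. The forecast of 1.32 Å for H10-O7 is 0.27 Å longer than the calculated value. The guess that H6 would run ahead did not hold, as H10 is the further along at the saddle. The potential approximates ωB97M-V with def2-TZVPD. A fit to DFT on related steps lowered the energy of the saddle point by three tenths of a kcal/mol. Not drawn is a hydrogen bond at the start, from a hydrogen on nitrogen of the substrate to O5.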